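Read from the structures as drawn, the case is a ring closure between two small partners. The first, `[CH:3]#[N+:7][CH2-:9]`, is a chain of three heavy atoms: C3 bears one hydrogen, N7 in the middle carries the formal positive charge, and the methylene end C9 carries the formal negative charge. The second, `COC[C:4]#[C:2]C`, is an internal alkyne. Its carbon C2 bears a methyl group, and C4 bears a methoxymethyl group, so the ether oxygen stands one carbon away from the reacting triple bond. In the product `COC[C:4]1=[C:2](C)[CH2:9][N:7]=[CH:3]1` the bonds C3-C4 and C9-C2 are new bonds, and C4-C2 and C3-N7 each drop to a double bond. The product ring has five members, with the methyl and methoxymethyl groups on neighbouring ring carbons.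

The drawing fixes which atoms join. It leaves open what a review has to be precise about. How high is the saddle point of this step, and counted from where? How does the quoted figure depend on the level at which the energy is evaluated on fixed geometries? What does a continuum medium do to it?

A convention comes before any figure: barriers are counted from the complex of the two partners; unless something else is named they are given in electronic energy, in the gas phase, at ωB97M-V/def2-TZVP//B3LYP-D3(BJ)/def2-SVP. Under that convention the step has a 12.3 kcal/mol barrier in electronic energy above the complex of the two partners at ωB97M-V/def2-TZVP//B3LYP-D3(BJ)/def2-SVP in the gas phase.

This is one of several figures for one and the same saddle point. Set side by side, keeping the structures of the saddle point and of the minima on both sides as B3LYP-D3(BJ)/def2-SVP gave them, the barrier in electronic energy above the complex of the two partners in the gas phase is 10.8 kcal/mol at B3LYP-D3(BJ)/def2-SVP, 12.1 kcal/mol at B3LYP/6-31G(d), 12.0 kcal/mol at M06-2X/6-311+G(d,p), 13.8 kcal/mol at ωB97X-D/def2-TZVP and 12.3 kcal/mol at ωB97M-V/def2-TZVP. Each can also be referred to the level that supplied the geometries. For the unaugmented hybrid with the Pople basis, in electronic energy in the gas phase, the change from B3LYP-D3(BJ)/def2-SVP to B3LYP/6-31G(d)//B3LYP-D3(BJ)/def2-SVP raises the barrier, counted from the complex of the two partners, by 1.3 kcal/mol (this shift includes the effect of dropping the dispersion correction). For the meta-hybrid functional, in electronic energy in the gas phase, the change from B3LYP-D3(BJ)/def2-SVP to M06-2X/6-311+G(d,p)//B3LYP-D3(BJ)/def2-SVP raises the barrier, counted from the complex of the two partners, by 1.2 kcal/mol. For the range-separated functional with the triple-zeta basis, in electronic energy in the gas phase, the change from B3LYP-D3(BJ)/def2-SVP to ωB97X-D/def2-TZVP//B3LYP-D3(BJ)/def2-SVP raises the barrier, counted from the complex of the two partners, by 2.9 kcal/mol. These calculations do not show which of the figures is the right one, and no such ranking is offered.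

The medium remains, treated at the geometry's own level by two continuum models for each of two solvents. For acetonitrile, going from the gas phase to a conductor-like polarizable continuum model of acetonitrile at B3LYP-D3(BJ)/def2-SVP, in electronic energy, raises the barrier, counted from the complex of the two partners, by 1.1 kcal/mol. With the other model of the same solvent, going from the gas phase to the SMD (solvation model based on density) continuum model of acetonitrile at B3LYP-D3(BJ)/def2-SVP, in electronic energy, raises the barrier, counted from the complex of the two partners, by 1.6 kcal/mol. Turning to toluene, going from the gas phase to a conductor-like polarizable continuum model of toluene at B3LYP-D3(BJ)/def2-SVP, in electronic energy, moves the barrier, counted from the complex of the two partners, by 0.6 kcal/mol, which counts as about the same. Finally, going from the gas phase to the SMD (solvation model based on density) continuum model of toluene at B3LYP-D3(BJ)/def2-SVP, in electronic energy, moves the barrier, counted from the complex of the two partners, by 0.9 kcal/mol, which counts as about the same.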